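`[CH:9]#[N+:5][S-:8].c1coc([C:2]#[N:3])n1`

We have two bonds to make here, C9-N3 and S8-C2, and the board shows them in place: `[CH:9]#[N+:5][S-:8].c1coc([C:2]#[N:3])n1>>c1coc(-[c:2]2[s:8][n:5][cH:9][n:3]2)n1`. C9 and S8 are the two ends of a three-atom chain, joined through N5. The other molecule brings its cyano group, C2 and N3, on a ring that stays as drawn. On the right side, C9-N5 and N3-C2 are ring bonds, and a new ring closes through C2, S8, N5, C9 and N3.

The step drawn here, read from left to right, is a 1,3-dipolar cycloaddition of a nitrile sulfide to a nitrile.

What we want to settle at this board is what the barrier of this one saddle point is. How high is it? Does the number stay put as we pass from one kind of energy to the next? And from where do we count it?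

We need a convention before any energy: unless something else is named, an energy here is an electronic energy at ωB97M-V/def2-TZVP on geometries from B3LYP-D3(BJ)/def2-SVP in the gas phase, and a barrier is counted from the separated molecules. We start from the bare potential surface, where the calculation gives a barrier of 5.9 kcal/mol in electronic energy above the separated molecules at ωB97M-V/def2-TZVP//B3LYP-D3(BJ)/def2-SVP in the gas phase. Next stands a barrier of 7.0 kcal/mol in electronic energy with zero-point energy above the separated molecules at ωB97M-V/def2-TZVP//B3LYP-D3(BJ)/def2-SVP in the gas phase. Beside it we place a barrier of 6.3 kcal/mol in enthalpy above the separated molecules at ωB97M-V/def2-TZVP//B3LYP-D3(BJ)/def2-SVP in the gas phase. Then comes a barrier of 17.7 kcal/mol in free energy (harmonic, 1 atm) above the separated molecules at ωB97M-V/def2-TZVP//B3LYP-D3(BJ)/def2-SVP in the gas phase.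

Now the low modes: in the treatment after Grimme, each vibration has an entropy lying between that of a harmonic oscillator and that of a free rotor, the softer vibrations sitting closer to the rotor, while zero-point energy and enthalpy stay harmonic. That treatment brings us to a barrier of 18.2 kcal/mol in free energy (low modes after Grimme, 1 atm) above the separated molecules at ωB97M-V/def2-TZVP//B3LYP-D3(BJ)/def2-SVP in the gas phase.

The last thing to change in this series is the standard state. For the harmonic treatment we now have a barrier of 15.8 kcal/mol in free energy (harmonic, 1 M) above the separated molecules at ωB97M-V/def2-TZVP//B3LYP-D3(BJ)/def2-SVP in the gas phase. For the Grimme treatment we have a barrier of 16.3 kcal/mol in free energy (low modes after Grimme, 1 M) above the separated molecules at ωB97M-V/def2-TZVP//B3LYP-D3(BJ)/def2-SVP in the gas phase.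

So far every count has begun at the separated molecules. There is a second place to begin, and there the calculation has a barrier of 11.5 kcal/mol in electronic energy above the complex of the two partners at ωB97M-V/def2-TZVP//B3LYP-D3(BJ)/def2-SVP in the gas phase. In the Grimme treatment we write a barrier of 13.6 kcal/mol in free energy (low modes after Grimme, 1 M) above the complex of the two partners at ωB97M-V/def2-TZVP//B3LYP-D3(BJ)/def2-SVP in the gas phase.

How far apart do the two zeros lie? Counted from the complex of the two partners the barrier in electronic energy at B3LYP-D3(BJ)/def2-SVP in the gas phase is 6.9 kcal/mol higher than counted from the separated molecules. Keep basis-set superposition in mind: with a double-zeta basis, partners that sit close use each other's basis functions, so the complex and the saddle point both come out a few kcal/mol too low relative to the separated molecules.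

Where does the step lead? The calculation finds a -53.6 kcal/mol reaction energy in electronic energy between the minima at the two ends of the path at B3LYP-D3(BJ)/def2-SVP in the gas phase. It also finds a -59.5 kcal/mol reaction energy in electronic energy between the minima at the two ends of the path at ωB97M-V/def2-TZVP//B3LYP-D3(BJ)/def2-SVP in the gas phase.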